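`[BH3-:6][NH3+:9].C/[N:5]=[CH:4]/CC(F)F>>[BH2:6][NH2:9].C[NH:5][CH2:4]CC(F)F`

`[BH3-:6][NH3+:9].C/[N:5]=[CH:4]/CC1CCC1>>[BH2:6][NH2:9].C[NH:5][CH2:4]CC1CCC1`

The pair shown is made of two reactions of a single class: from left to right as drawn, a transfer of two hydrogens from an amine borane to an imine each time.

The single change between the two structures is one group on the imine: the difluoromethyl member carries a difluoromethyl group where the cyclobutyl member carries a cyclobutyl group. The first group is a carbon bearing two fluorines and one hydrogen; the second is a ring of four carbons, attached through one ring carbon. In each member the left-hand side holds two molecules: the amine borane, drawn with a negative formal charge on B6 and a positive one on N9, and the imine, with a double bond between C4 and N5. The right-hand side also holds two molecules: an aminoborane, uncharged as drawn, with two hydrogens on B6 and two on N9, and a secondary amine, in which N5 bears the former H9 and C4 bears the former H6. Two bonds are new on the right-hand side, N5-H9 and C4-H6. Two bonds of the left-hand side are gone, N9-H9 and B6-H6. C4-N5 drops to a single bond. A methylene carbon lies between the changed group and C4 on both sides of each reaction, so the group stands one atom beyond the neighbour of C4.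

What is compared throughout is the reaction energy at B3LYP-D3(BJ)/def2-SVP in the gas phase; one definition serves both members: right-hand side less left-hand side, taken between the separate, relaxed molecules of the two sides; the four numbers rest on the structures optimised at B3LYP-D3(BJ)/def2-SVP, on which the harmonic frequencies are computed at the same level; lower means further towards the negative; at 1.0 kcal/mol or less apart, two reaction energies are too close to call; each free energy is that of ideal gases at 1 atm and 298.15 K.

The reaction energies in electronic energy are -28.8 kcal/mol (the difluoromethyl member) and -27.3 kcal/mol (the cyclobutyl member): a difference of 1.5 kcal/mol, and the difluoromethyl member lies lower.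

In free energy the difluoromethyl member shows a reaction energy of -26.7 kcal/mol, the cyclobutyl member one of -25.1 kcal/mol: a difference of 1.6 kcal/mol, and the difluoromethyl member lies lower.

Run the cyclobutyl member's reaction forwards and the difluoromethyl member's backwards, on paper: the energy of that exchange is the cyclobutyl member's reaction energy less the difluoromethyl member's.

As the kind of energy changes, the difluoromethyl member's reaction energy shifts by +2.1 kcal/mol, the cyclobutyl member's by +2.2 kcal/mol; the difference was +1.5 kcal/mol and becomes +1.6 kcal/mol: a change of 0.1 kcal/mol.

From 125 reactions of this class 151 pairs were formed and counted: this change of the kind of energy shifts a reaction energy by 2.0 kcal/mol and the difference within a pair by 0.4 kcal/mol, median sizes; in eight pairs out of ten the difference changes by at most 0.8 kcal/mol; 95 pairs can be ranked in electronic energy, and in free energy the ranking is unchanged in 83, reversed in none and lost, as too close, in 12; this pair is part of that count.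

For a pair of the class that was not counted, take the difference in free energy to be its value in electronic energy: within 0.8 kcal/mol of that value eight times out of ten; the ranking is kept in 83 of 95 ranked pairs; the 0.4 kcal/mol of a difference compares with 2.0 kcal/mol for a reaction energy on its own: at least double; whether the harmonic treatment is right in itself, these counts do not say.

The rule, applied to this pair, misses by 0.1 kcal/mol, within the 0.8 kcal/mol allowed; and the difluoromethyl member keeps the lower reaction energy from electronic energy to free energy.

How often such an estimate holds was counted on some computed cases of the class; for further cases it may hold less often.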